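Start with the groups that sit on and next to the reacting atoms in this drawing: `CC(=O)OCc1ccc(-[c:3]2[n:4][s:2][c:5](=O)[o:1]2)s1>>CC(=O)OCc1ccc([C:3]#[N+:4][S-:2])s1.O=[C:5]=[O:1]`. The step drawn here, read from left to right, is a loss of carbon dioxide from a 1,3,4-oxathiazol-2-one to a nitrile sulfide.

What do you see on the left? You see one molecule with two five-membered rings joined by a single bond. One ring is a thiophene. A carbon next to its sulfur carries a methylene group, and that methylene group bears an acetate ester through oxygen. The other carbon next to the thiophene sulfur holds the second ring, the oxathiazolone.

Now read that second ring by its labels. C3 is the ring carbon attached to the thiophene, and it is also bonded to N4 and O1. N4 is bonded to S2, S2 to C5, and C5 to O1. What else sits on C5? It carries a carbonyl oxygen outside the ring, and that oxygen has no label.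

And on the right? You have two molecules. One is the nitrile sulfide: the thiophene holds C3, C3 is drawn with a triple bond to N4, and N4 is bonded to a terminal S2. N4 bears a formal positive charge and S2 a formal negative charge. The other molecule is carbon dioxide, with C5 between O1 and the unlabelled oxygen.

Which bonds are gone? C3-O1 breaks, and S2-C5 breaks. Which are new? The drawing joins no pair of atoms that stood apart on the left, and C5-O1 rises to a double bond.

By reaction energy is meant the difference between the separate, relaxed molecules of the two sides; all energies are electronic energies in the gas phase; one set of geometries, optimised at B3LYP-D3(BJ)/def2-SVP, serves both levels. From B3LYP/def2-SVP to B3LYP-D3(BJ)/def2-SVP this step's reaction energy goes from 8.5 kcal/mol to 13.3 kcal/mol; the shift is +4.8 kcal/mol. In this class, with 261 steps counted, the shift has its median at +4.8 kcal/mol; +4.5 kcal/mol to +5.3 kcal/mol holds eight of ten; among those counted, this step lies inside that span. Given a further step of the class, add 4.8 kcal/mol to its reaction energy at B3LYP/def2-SVP to estimate the one at B3LYP-D3(BJ)/def2-SVP, usually to within 0.5 kcal/mol (how far the span above reaches from its median); that margin is on the change of level alone. On this step 8.5 kcal/mol plus 4.8 kcal/mol gives 13.3 kcal/mol, which is the value computed at B3LYP-D3(BJ)/def2-SVP to the tenth.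

How often such an estimate holds was counted on some computed cases of the class; for further cases it may hold less often.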